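`CC(C)C(=O)[C@H]1C[C@H:1]2[CH:8]=[N:4][C@@H:3]1[N:5]=[N:6]2`

Start with what sits on the reacting atoms as drawn. C3 is a bridgehead carbon bonded to two nitrogens, N4 and N5, and its third ring neighbour is the carbon that carries the isopropyl ketone group. C1, the other bridgehead, is bonded to N6, to C8 and to a methylene group. That methylene links round to the ketone-bearing carbon, so one bridge is a saturated pair of carbons. The second bridge is C8 and N4, joined by a double bond, and the third is N5 and N6, also joined by a double bond. The molecule `CC(C)C(=O)[C@H]1C[C@H:1]2[CH:8]=[N:4][C@@H:3]1[N:5]=[N:6]2` is a bicycle of six-membered rings.

The step has to break C1-N6 and N5-C3. N6-N5 rises to a triple bond and leaves as dinitrogen, `N#N`. In the ring left behind, C1-C8 rises to a double bond, C3-N4 rises to a double bond and N4-C8 drops to a single bond. The product `CC(C)C(=O)[C@@H]1C=NC=CC1` keeps a six-membered ring.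

From these structures one would expect the two breaking bonds to differ. The forecaster reasoned that the lone pair on N4 could push into C3 as N5-C3 stretched. The forecaster thought that C1 had no such help from its neighbours. N5-C3 should therefore change before C1-N6. The forecaster expected a path in two stages. The first stage would be the stretching of N5-C3, and the second would be a later rupture of C1-N6. The forecaster reasoned that a strongly exothermic loss of dinitrogen should keep the transition state from being late. The forecaster judged that the help from N4 would place it at a central position. The forecaster expected the same help to lower the barrier.

Now the path itself, followed from the reactant end. Barriers are counted from the minimum at the reactant end of the path; unless something else is named they are given in electronic energy, in the gas phase, at B3LYP-D3(BJ)/def2-SVP. For the two bonds that break, the bond orders are of Wiberg's kind, in the IAO basis. The two bonds to watch are C1-N6 and N5-C3. 26% into the stretch of the path in which the bonds change, the electronic energy at B3LYP-D3(BJ)/def2-SVP in the gas phase stands at 8.0 kcal/mol above the minimum at the reactant end of the path; C1-N6 is 1.85 Å long (bond order 0.57), N5-C3 is 1.78 Å long (0.61).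

How high is the climb? The calculation gives an 8.0 kcal/mol barrier in electronic energy above the minimum at the reactant end of the path at B3LYP-D3(BJ)/def2-SVP in the gas phase. Beside it stands an 11.6 kcal/mol barrier in electronic energy above the minimum at the reactant end of the path at ωB97M-V/def2-TZVP//B3LYP-D3(BJ)/def2-SVP in the gas phase. The blind forecast of 26.0 kcal/mol for the barrier in electronic energy above the minimum at the reactant end of the path at B3LYP-D3(BJ)/def2-SVP in the gas phase came out 18.0 kcal/mol too high.

Where on the path does the transition state lie? The transition state comes at 27% of the stretch of the path in which the bonds change. The blind forecast that the transition state would be central does not hold: judged by how far the bond changes have come, the transition state is early.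

Do the two bonds go one after the other? C1-N6 and N5-C3 are about equally far along at the transition state. The midpoint of each bond's change is the next thing to look at. C1-N6 is half changed at 33% of the stretch of the path in which the bonds change, and N5-C3 is half changed at 35% of that stretch. The sequence: the blind forecast that N5-C3 would change before C1-N6 along the path stays open: the calculation does not settle it. The forecast that the path would run in two stages does not hold: the path has a single stage.

Next, look at the same two bonds at the product end of the stretch. 98% into the stretch of the path in which the bonds change, the electronic energy at B3LYP-D3(BJ)/def2-SVP in the gas phase stands at 19.8 kcal/mol below the minimum at the reactant end of the path; C1-N6 is 2.58 Å long (bond order 0.05), N5-C3 is 2.45 Å long (0.06).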